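Notes to self, one saddle point and several numbers for its height: `C[C:9](C)=[S+:5][O-:8].FC(F)(F)OC[C:6]#[CH:4]>>C[C:9]1(C)[S:5][O:8][C:6](COC(F)(F)F)=[CH:4]1`

Two new bonds have to be made, C9-C4 and O8-C6, and no bond breaks as drawn. C9-S5 drops to a single bond. C4-C6 is drawn triple in `[CH:4]#[C:6]COC(F)(F)F` and double in the product. Reading the left side: C9 carries two methyl groups and is double-bonded to S5, S5 has the formal plus charge, and O8 on sulfur has the formal minus. On the other partner, C4 bears a hydrogen, and C6 bears the methylene group of the trifluoromethyl ether. As drawn, from left to right, this step is a 1,3-dipolar cycloaddition of a sulfine (a thiocarbonyl oxide) to an alkyne. The product ring as drawn has five atoms, C9, S5, O8, C6 and C4, and both formal charges are gone.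

Open points for this step. How high is the saddle point between these two sides? Counted from where? How much does that height depend on the way the energy is evaluated on one fixed set of geometries? And what does a medium around the molecules do to it?

Unless the sentence names something else, read every energy as electronic energy at ωB97M-V/def2-TZVP on geometries from B3LYP-D3(BJ)/def2-SVP in the gas phase and every barrier as measured from the separated molecules. The climb to the saddle point comes out as a 20.2 kcal/mol barrier above the separated molecules, in electronic energy at ωB97M-V/def2-TZVP//B3LYP-D3(BJ)/def2-SVP in the gas phase.

Now the zero. The minimum at the reactant end of the path is the complex of the two partners, a starting point of its own. Seen from it, the same saddle point has a 26.1 kcal/mol barrier above the complex of the two partners, in electronic energy at ωB97M-V/def2-TZVP//B3LYP-D3(BJ)/def2-SVP in the gas phase. How far apart do the two zeros lie at the level that made the geometries? Counted from the complex of the two partners the barrier in electronic energy at B3LYP-D3(BJ)/def2-SVP in the gas phase is 8.4 kcal/mol higher than counted from the separated molecules. The depth of the complex is no sharp number here: in a double-zeta basis close partners borrow each other's basis functions, and that lowers both the complex and the transition state by a few kcal/mol against the separated molecules.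

Next, keep the structures fixed and swap only the method for the energy. What do the various levels make of the same saddle point? On the geometries optimised at B3LYP-D3(BJ)/def2-SVP, the saddle point's and those of the minima on both sides, the barrier in electronic energy above the separated molecules in the gas phase comes to 10.4 kcal/mol at B3LYP-D3(BJ)/def2-SVP, 9.7 kcal/mol at B3LYP-D3(BJ)/6-31G(d), 20.8 kcal/mol at M06-2X/def2-TZVP, 17.4 kcal/mol at ωB97X-D/6-311+G(d,p) and 20.2 kcal/mol at ωB97M-V/def2-TZVP. In electronic energy in the gas phase, the change from B3LYP-D3(BJ)/def2-SVP to M06-2X/def2-TZVP//B3LYP-D3(BJ)/def2-SVP raises the barrier, counted from the separated molecules, by 10.4 kcal/mol. Next on the list, in electronic energy in the gas phase, the change from B3LYP-D3(BJ)/def2-SVP to ωB97X-D/6-311+G(d,p)//B3LYP-D3(BJ)/def2-SVP raises the barrier, counted from the separated molecules, by 7.0 kcal/mol. And for the small basis of the same functional, in electronic energy in the gas phase, the change from B3LYP-D3(BJ)/def2-SVP to B3LYP-D3(BJ)/6-31G(d)//B3LYP-D3(BJ)/def2-SVP moves the barrier, counted from the separated molecules, by 0.7 kcal/mol: the two values count as about the same.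

The medium comes last, with two continuum models for each of two media. The barrier, counted from the separated molecules, rises by 3.9 kcal/mol on the way from the gas phase into a conductor-like polarizable continuum model of acetonitrile, at B3LYP-D3(BJ)/def2-SVP, in electronic energy, and the barrier, counted from the separated molecules, rises by 3.1 kcal/mol on the way from the gas phase into the SMD (solvation model based on density) continuum model of acetonitrile, at B3LYP-D3(BJ)/def2-SVP, in electronic energy. For the second medium, the barrier, counted from the separated molecules, rises by 2.1 kcal/mol on the way from the gas phase into a conductor-like polarizable continuum model of toluene, at B3LYP-D3(BJ)/def2-SVP, in electronic energy, and the barrier, counted from the separated molecules, rises by 1.7 kcal/mol on the way from the gas phase into the SMD (solvation model based on density) continuum model of toluene, at B3LYP-D3(BJ)/def2-SVP, in electronic energy.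

Where does the step lead, once the ring has closed? The step has a reaction energy of -45.1 kcal/mol between the minima at the two ends of the path, in electronic energy at ωB97M-V/def2-TZVP//B3LYP-D3(BJ)/def2-SVP in the gas phase. The path shows a reaction energy of -53.7 kcal/mol between the minima at the two ends of the path, in electronic energy at B3LYP-D3(BJ)/def2-SVP in the gas phase.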